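`Cl[c:7]1o[cH:2][cH:8][cH:3]1.C1CC1[CH:6]=[O:1]`

If I swap the chloro group on the ring for a methoxy group, what happens to the barrier of the addition to the aldehyde?

Start with what stays the same. The partner in both reactions is the aldehyde `[O:1]=[CH:6]C1CC1`, with its cyclopropyl group, and its C6 and O1 add across the five-membered ring at C7 and C2. Both of these ring carbons stand next to the ring oxygen. The chloro member is `Cl[c:7]1o[cH:2][cH:8][cH:3]1.C1CC1[CH:6]=[O:1]>>Cl[C@:7]12O[C@H:2]([CH:8]=[CH:3]1)[O:1][C@H:6]2C1CC1`, and the methoxy member is `CO[c:7]1o[cH:2][cH:8][cH:3]1.C1CC1[CH:6]=[O:1]>>CO[C@:7]12O[C@H:2]([CH:8]=[CH:3]1)[O:1][C@H:6]2C1CC1`.

Two bonds form in each, C7-C6 and C2-O1. C3-C8 rises to a double bond, while C7-C3 and C8-C2 drop to a single bond, and C6-O1 drops to a single bond as well. In the product, C7 and C2 are linked by three bridges: the old ring oxygen, the pair C3 and C8, and the pair C6 and O1. At the transition state the reacting atoms form a ring of six atoms in both members, and both are exo.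

The one difference is the group on C7, and C7 is an atom that gains a bond. That leaves several open questions. How high is the barrier in each member? What charge sits on each end of the new bond at C7? Where does each reaction end?

Take the barrier now. What follows is electronic energy at ωB97M-V/def2-TZVP on geometries from B3LYP-D3(BJ)/def2-SVP in the gas phase wherever nothing else is named, with each barrier counted from the separated molecules. For this pair, from the methoxy member to the chloro member the barrier in electronic energy above the separated molecules at ωB97M-V/def2-TZVP//B3LYP-D3(BJ)/def2-SVP in the gas phase goes down by 2.5 kcal/mol, from 30.6 kcal/mol to 28.1 kcal/mol.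

Next, look inside each transition state. By bond order is meant the Wiberg bond order in the IAO basis, by charge the IAO charge, at B3LYP-D3(BJ)/def2-SVP. The group stands on C7. The bond to ask about now is C7-C6, and we can look at its two ends in turn. At the ring end, the charge on C7 at the transition state of the methoxy member, 0.34 e, is more positive than that at the transition state of the chloro member, 0.13 e. At the aldehyde end, the charge on C6 at the transition state of the chloro member, 0.14 e, is more positive than that at the transition state of the methoxy member, 0.11 e.

What about the other new bond, C2-O1, and how evenly the two bonds change? The two members are about the same in the mean share of their change in bond order that the two forming bonds have made, the charge on C2, the charge on O1 and the synchronicity, all at the transition state. As for the position of the saddle point along the path, the transition state is central in both members.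

Where does each reaction end? The reaction energy in electronic energy between the separate, relaxed molecules of the two sides at ωB97M-V/def2-TZVP//B3LYP-D3(BJ)/def2-SVP in the gas phase for the methoxy member, 1.5 kcal/mol, and that for the chloro member, 1.9 kcal/mol, are about the same.

One more look at the barrier, now with the method that supplied the geometries: the barrier in electronic energy above the separated molecules at B3LYP-D3(BJ)/def2-SVP in the gas phase for the methoxy member, 29.0 kcal/mol, is higher than that for the chloro member, 26.7 kcal/mol.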